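The reaction `[F-:1].N#Cc1ccc([CH2:5][Br:2])cc1>>N#Cc1ccc([CH2:5][F:1])cc1.[Br-:2]` sets a bare fluoride ion, `[F-:1]`, against the bromide `N#Cc1ccc([CH2:5][Br:2])cc1`. The reacting carbon C5 is a methylene group that carries two hydrogens, the bromine Br2 and a benzene ring. A cyano group stands on that ring, para to the methylene carbon. Reading the two sides as drawn, F1-C5 forms and C5-Br2 breaks, and nothing else in the molecule changes its bonding.

The forecaster reasoned that the benzylic position should make the substitution easier than at a simple primary alkyl bromide. It reasoned that the ring could take up the density that develops at the reacting centre. The cyano group was expected to pull density out of the ring and so to take a further bit off the barrier. The forecaster thought that fluoride would be reactive in a polar aprotic continuum, yet it expected the strong solvation of the small ion to keep the barrier from vanishing. For the reaction energy, the forecaster argued that the new bond to fluorine should be stronger than the bond to bromine that is given up. It expected the continuum to take back a part of this gain, since fluoride should be solvated better than bromide.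

Before any energy is quoted, its convention has to be fixed: what follows is electronic energy at ωB97M-V/def2-TZVP on geometries from B3LYP-D3(BJ)/ma-def2-SVP (with p functions on hydrogen) in a conductor-like polarizable continuum model of acetonitrile wherever nothing else is named, with each barrier counted from the separated molecules; the geometries were optimised in that medium too. For the climb to the saddle point, the calculation gives a barrier of 4.0 kcal/mol in electronic energy above the separated molecules at ωB97M-V/def2-TZVP//B3LYP-D3(BJ)/ma-def2-SVP (with p functions on hydrogen) in a conductor-like polarizable continuum model of acetonitrile. The blind forecast of 13.0 kcal/mol for the barrier in electronic energy above the separated molecules at ωB97M-V/def2-TZVP//B3LYP-D3(BJ)/ma-def2-SVP (with p functions on hydrogen) in a conductor-like polarizable continuum model of acetonitrile lies 9.0 kcal/mol over the calculated value. On the energy of the whole step, the blind forecast of -24.0 kcal/mol for the reaction energy in electronic energy between the separate, relaxed molecules of the two sides at ωB97M-V/def2-TZVP//B3LYP-D3(BJ)/ma-def2-SVP (with p functions on hydrogen) in a conductor-like polarizable continuum model of acetonitrile lies 5.5 kcal/mol over the calculated value.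

The same saddle point can be quoted in other kinds of energy. With the vibrations at their ground level counted in, going from electronic energy to electronic energy with zero-point energy at B3LYP-D3(BJ)/ma-def2-SVP (with p functions on hydrogen) in a conductor-like polarizable continuum model of acetonitrile moves the barrier, counted from the separated molecules, by 0.2 kcal/mol, which counts as about the same. One step further, going from electronic energy to enthalpy at B3LYP-D3(BJ)/ma-def2-SVP (with p functions on hydrogen) in a conductor-like polarizable continuum model of acetonitrile moves the barrier, counted from the separated molecules, by 0.5 kcal/mol, which counts as about the same. The free energy of activation is the difference in free energy between the saddle point and the chosen starting point, with thermal and entropic terms included at a stated temperature and standard state. In that kind of energy the step has a barrier of 11.1 kcal/mol in free energy (harmonic, 1 atm) above the separated molecules at ωB97M-V/def2-TZVP//B3LYP-D3(BJ)/ma-def2-SVP (with p functions on hydrogen) in a conductor-like polarizable continuum model of acetonitrile. With the other treatment of the low modes it has a barrier of 11.2 kcal/mol in free energy (low modes after Grimme, 1 atm) above the separated molecules at ωB97M-V/def2-TZVP//B3LYP-D3(BJ)/ma-def2-SVP (with p functions on hydrogen) in a conductor-like polarizable continuum model of acetonitrile. At the other standard state the harmonic value is a barrier of 9.2 kcal/mol in free energy (harmonic, 1 M) above the separated molecules at ωB97M-V/def2-TZVP//B3LYP-D3(BJ)/ma-def2-SVP (with p functions on hydrogen) in a conductor-like polarizable continuum model of acetonitrile.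

The level of theory is the next setting: the barrier in electronic energy above the separated molecules in a conductor-like polarizable continuum model of acetonitrile, always with the saddle point and the minima on both sides as optimised at B3LYP-D3(BJ)/ma-def2-SVP (with p functions on hydrogen), comes to 6.7 kcal/mol at B3LYP-D3(BJ)/ma-def2-SVP (with p functions on hydrogen), 0.8 kcal/mol at B3LYP-D3(BJ)/def2-TZVP, 3.2 kcal/mol at PBE0-D3(BJ)/def2-TZVP and 4.0 kcal/mol at ωB97M-V/def2-TZVP. The medium comes last, and here going from the gas phase to a conductor-like polarizable continuum model of dichloromethane at B3LYP-D3(BJ)/ma-def2-SVP (with p functions on hydrogen), both on the geometries optimised in a conductor-like polarizable continuum model of acetonitrile, in electronic energy, raises the barrier, counted from the separated molecules, by 35.2 kcal/mol. For the medium of the geometries, going from the gas phase to a conductor-like polarizable continuum model of acetonitrile at B3LYP-D3(BJ)/ma-def2-SVP (with p functions on hydrogen), both on the geometries optimised in a conductor-like polarizable continuum model of acetonitrile, in electronic energy, raises the barrier, counted from the separated molecules, by 38.4 kcal/mol. For the third continuum, going from the gas phase to a conductor-like polarizable continuum model of water at B3LYP-D3(BJ)/ma-def2-SVP (with p functions on hydrogen), both on the geometries optimised in a conductor-like polarizable continuum model of acetonitrile, in electronic energy, raises the barrier, counted from the separated molecules, by 39.0 kcal/mol.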